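I start with what is drawn. The aldehyde `C[CH:7]=[O:6]` has a methyl group and a hydrogen on C7, and C7 carries a double bond to O6. The partner `N[N:3]=[O:9]` has an amino group on N3, and N3 carries a double bond to O9. Nothing else sits on the reacting atoms.

Now the product, `C[CH:7]1[O:9][N:3](N)[O:6]1`. I trace its ring atom by atom: C7, O9, N3, O6, back to C7. The methyl group is still on C7 and the amino group is still on N3. So I can read the changes directly. O6-N3 forms. C7-O9 forms. N3-O9 drops to a single bond. C7-O6 drops to a single bond. Each oxygen takes the heavy atom of the other molecule. At the saddle point the reacting atoms form a ring of four atoms.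

The saddle point and the minima on both sides were optimised at B3LYP-D3(BJ)/def2-SVP. Every other level is a single point on those geometries. How high is the barrier at the geometry's own level? What do the other levels give for it? By how much does each differ from the geometry's own level?

Here I need an energy, and I fix the convention: unless something else is named, an energy here is an electronic energy at B3LYP-D3(BJ)/def2-SVP in the gas phase, and a barrier is counted from the separated molecules.

Now the barriers. In the calculation, on the geometries optimised at B3LYP-D3(BJ)/def2-SVP, the saddle point's and those of the minima on both sides, the barrier in electronic energy above the separated molecules in the gas phase comes to 46.5 kcal/mol at B3LYP-D3(BJ)/def2-SVP, 49.5 kcal/mol at B3LYP/def2-SVP, 49.4 kcal/mol at M06-2X/def2-TZVP and 48.2 kcal/mol at ωB97M-V/def2-TZVP.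

Now the shifts, level by level. I write them down one at a time. In electronic energy in the gas phase, the change from B3LYP-D3(BJ)/def2-SVP to B3LYP/def2-SVP//B3LYP-D3(BJ)/def2-SVP raises the barrier, counted from the separated molecules, by 3.0 kcal/mol. Then, in electronic energy in the gas phase, the change from B3LYP-D3(BJ)/def2-SVP to M06-2X/def2-TZVP//B3LYP-D3(BJ)/def2-SVP raises the barrier, counted from the separated molecules, by 2.9 kcal/mol. And then, in electronic energy in the gas phase, the change from B3LYP-D3(BJ)/def2-SVP to ωB97M-V/def2-TZVP//B3LYP-D3(BJ)/def2-SVP raises the barrier, counted from the separated molecules, by 1.8 kcal/mol.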